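The question is how exchanging the phenyl group for a formyl group changes the addition of difluorocarbene to a terminal alkyne. In the phenyl alkyne `CC(C)(c1ccccc1)[C:6]#[CH:7]`, C7 bears a hydrogen and C6 bears a quaternary carbon that carries two methyl groups and the phenyl group. The formyl alkyne `CC(C)(C=O)[C:6]#[CH:7]` is built alike, with a formyl group in place of the phenyl group. Difluorocarbene `F[C]F` adds across the triple bond of each, as drawn for the phenyl member in `[F:3][C:4][F:9].CC(C)(c1ccccc1)[C:6]#[CH:7]>>CC(C)(c1ccccc1)[C:6]1=[CH:7][C:4]1([F:3])[F:9]`. Two bonds form at the carbene carbon C4, C4-C7 and C4-C6, and C6 and C7 remain joined by a double bond. The product `CC(C)([C:6]1=[CH:7][C:4]1([F:3])[F:9])c1ccccc1` holds a three-membered ring. The changed group stands on neither reacting atom and next to neither: it is bound to the quaternary carbon beside C6.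

The forecaster pictured the carbene as an electrophile whose barrier would depend on how electron-rich the triple bond was. The forecaster reasoned that the formyl group would pull density through the quaternary carbon out of the triple bond. That should make the alkyne a poorer donor toward the carbene. The phenyl group should leave the triple bond slightly richer in electrons and offer a small dispersion contact in the transition state. The forecaster concluded that the phenyl member would have the lower barrier and guessed a size for the gap.

The setting, unless another is named: electronic energy, ωB97M-V/def2-TZVP//B3LYP-D3(BJ)/def2-SVP, the gas phase, with a barrier measured from the separated molecules. On the order of the two barriers, the blind forecast that the phenyl member would have the lower barrier holds: the barrier in electronic energy above the separated molecules at ωB97M-V/def2-TZVP//B3LYP-D3(BJ)/def2-SVP in the gas phase for the formyl member, 13.3 kcal/mol, is higher than that for the phenyl member, 12.2 kcal/mol. In the calculation, the barrier in electronic energy above the separated molecules at ωB97M-V/def2-TZVP//B3LYP-D3(BJ)/def2-SVP in the gas phase of the formyl member lies 1.1 kcal/mol above that of the phenyl member. The blind forecast of 0.8 kcal/mol for the gap by which the phenyl member would lie below the other, both barriers taken in electronic energy above the separated molecules at ωB97M-V/def2-TZVP//B3LYP-D3(BJ)/def2-SVP in the gas phase, came out 0.3 kcal/mol too small, which counts as a hit.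

Turning to the transition states, the charges are IAO charges and the bond orders are of Wiberg's kind, in the IAO basis, at B3LYP-D3(BJ)/def2-SVP. The transition state is early in both members. The bonds to ask about are C4-C7 and C4-C6, the two new ones at C4. The two members are about the same in the share of its change in bond order that C4-C7 has made, the share of its change in bond order that C4-C6 has made, the charge on C4 and the charge on C6, all at the transition state. That leaves C7, the alkyne carbon bearing the hydrogen, where the charge on C7 at the transition state of the phenyl member, -0.19 e, is more negative than that at the transition state of the formyl member, -0.15 e. Where the step ends, the reaction energy in electronic energy between the separate, relaxed molecules of the two sides at ωB97M-V/def2-TZVP//B3LYP-D3(BJ)/def2-SVP in the gas phase for the phenyl member, -51.0 kcal/mol, and that for the formyl member, -50.2 kcal/mol, are about the same. Last, the barrier in electronic energy above the separated molecules at B3LYP-D3(BJ)/def2-SVP in the gas phase for the phenyl member, 5.7 kcal/mol, and that for the formyl member, 6.1 kcal/mol, are about the same.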